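In `CN(C)C(=O)[CH:2]=[N+:7]=[N-:8].C1COC([C:1]#[CH:3])O1>>CN(C)C(=O)[C@H:2]1[N:7]=[N:8][C:1](C2OCCO2)=[CH:3]1`, C2 carries one hydrogen atom and a dimethylamide group, and it is bonded to the diazo nitrogen N7, with N8 at the end of that chain. The alkyne has a terminal carbon, C3, which bears only hydrogen, and an inner carbon, C1, which bears a dioxolane ring through the ring carbon between its two oxygen atoms. As drawn, from left to right, this step is a 1,3-dipolar cycloaddition of a diazo compound to an alkyne. Two bonds form, C2-C3 and N8-C1, and they close a ring through C2, N7, N8, C1 and C3. In the same step C2-N7 drops to a single bond and the triple bond C3-C1 becomes a double bond. The dimethylamide group stays on C2, and the dioxolane ring stays on C1.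

The saddle point and the minima on both sides were optimised at B3LYP-D3(BJ)/def2-SVP in gas phase, and every other level named here is a single point on those geometries. At the saddle point the reacting atoms form a ring of five atoms, and the carbonyl group on C2 is s-trans: its oxygen lies on the side of its bond to C2 away from the double bond C2-N7. How high is the barrier at the level of the geometry? What does each of the other levels give for it, and how far does each value lie from the first?

Energies are given in electronic energy at B3LYP-D3(BJ)/def2-SVP in the gas phase and a barrier is counted from the complex of the two partners, unless something else is named. The geometry's own level yields a barrier that comes to 21.0 kcal/mol above the complex of the two partners, in electronic energy at B3LYP-D3(BJ)/def2-SVP in the gas phase. The first single point gives a barrier that comes to 21.7 kcal/mol above the complex of the two partners, in electronic energy at B3LYP-D3(BJ)/def2-TZVP//B3LYP-D3(BJ)/def2-SVP in the gas phase. Next comes a barrier that comes to 23.2 kcal/mol above the complex of the two partners, in electronic energy at M06-2X/6-311+G(d,p)//B3LYP-D3(BJ)/def2-SVP in the gas phase. A further single point supplies a barrier that comes to 24.2 kcal/mol above the complex of the two partners, in electronic energy at M06-2X/def2-TZVP//B3LYP-D3(BJ)/def2-SVP in the gas phase. Another level then gives a barrier that comes to 19.3 kcal/mol above the complex of the two partners, in electronic energy at PBE0-D3(BJ)/def2-SVP//B3LYP-D3(BJ)/def2-SVP in the gas phase. The last single point yields a barrier that comes to 23.5 kcal/mol above the complex of the two partners, in electronic energy at ωB97X-D/6-311+G(d,p)//B3LYP-D3(BJ)/def2-SVP in the gas phase.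

Now the reaction energies, taken through the levels in the same order. What does the step release between its two ends? The geometry's own level gives a -43.7 kcal/mol reaction energy between the minima at the two ends of the path, in electronic energy at B3LYP-D3(BJ)/def2-SVP in the gas phase. The first single point yields a -40.3 kcal/mol reaction energy between the minima at the two ends of the path, in electronic energy at B3LYP-D3(BJ)/def2-TZVP//B3LYP-D3(BJ)/def2-SVP in the gas phase. Next stands a -45.1 kcal/mol reaction energy between the minima at the two ends of the path, in electronic energy at M06-2X/6-311+G(d,p)//B3LYP-D3(BJ)/def2-SVP in the gas phase. A further single point supplies a -43.6 kcal/mol reaction energy between the minima at the two ends of the path, in electronic energy at M06-2X/def2-TZVP//B3LYP-D3(BJ)/def2-SVP in the gas phase. Another level then gives a -53.4 kcal/mol reaction energy between the minima at the two ends of the path, in electronic energy at PBE0-D3(BJ)/def2-SVP//B3LYP-D3(BJ)/def2-SVP in the gas phase. The last single point yields a -48.8 kcal/mol reaction energy between the minima at the two ends of the path, in electronic energy at ωB97X-D/6-311+G(d,p)//B3LYP-D3(BJ)/def2-SVP in the gas phase.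

What remains is the distance of each barrier from the value at the level of the geometry. Taking the levels once more in that order, from B3LYP-D3(BJ)/def2-SVP to B3LYP-D3(BJ)/def2-TZVP//B3LYP-D3(BJ)/def2-SVP the barrier, counted from the complex of the two partners, moves by 0.7 kcal/mol: the two values count as about the same; both barriers are in electronic energy in the gas phase. At the next single point, from B3LYP-D3(BJ)/def2-SVP to M06-2X/6-311+G(d,p)//B3LYP-D3(BJ)/def2-SVP the barrier, counted from the complex of the two partners, rises by 2.2 kcal/mol; both barriers are in electronic energy in the gas phase. At the one after it, from B3LYP-D3(BJ)/def2-SVP to M06-2X/def2-TZVP//B3LYP-D3(BJ)/def2-SVP the barrier, counted from the complex of the two partners, rises by 3.2 kcal/mol; both barriers are in electronic energy in the gas phase. For the next level in the sequence, from B3LYP-D3(BJ)/def2-SVP to PBE0-D3(BJ)/def2-SVP//B3LYP-D3(BJ)/def2-SVP the barrier, counted from the complex of the two partners, falls by 1.7 kcal/mol; both barriers are in electronic energy in the gas phase. Finally, from B3LYP-D3(BJ)/def2-SVP to ωB97X-D/6-311+G(d,p)//B3LYP-D3(BJ)/def2-SVP the barrier, counted from the complex of the two partners, rises by 2.5 kcal/mol; both barriers are in electronic energy in the gas phase.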